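Two bonds have to be made in `FC(F)[C:1]#[N+:4][N-:8]c1ccccc1.[CH2:6]=[O:9]>>FC(F)[C:1]1=[N:4][N:8](c2ccccc2)[CH2:6][O:9]1`: C1-O9 and N8-C6. On the left C1-N4 is drawn as a triple bond, and in the product it stands double, while O9-C6 drops to a single bond. The atoms C1, N4, N8, C6 and O9 end up in a ring of five atoms, with the phenyl group on N8 and the difluoromethyl group on C1. The step drawn here, read from left to right, is a 1,3-dipolar cycloaddition of a nitrile imine to a carbonyl group.

How high is the saddle point between the two ends of this path? Which kind of energy is meant when a single number is quoted for it, and from which starting point is that number counted? One saddle point carries several barriers, all of them correct, and a discussion has to name its terms. Here the level is ωB97M-V/def2-TZVP//B3LYP-D3(BJ)/def2-SVP in the gas phase, energies are told in electronic energy and a barrier is measured from the separated molecules, save where something else is named. On these terms the calculation places the saddle point at a barrier of 4.1 kcal/mol in electronic energy above the separated molecules at ωB97M-V/def2-TZVP//B3LYP-D3(BJ)/def2-SVP in the gas phase.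

The first step away from the bare electronic energy adds the zero-point vibrations, and the saddle point then stands at a barrier of 5.8 kcal/mol in electronic energy with zero-point energy above the separated molecules at ωB97M-V/def2-TZVP//B3LYP-D3(BJ)/def2-SVP in the gas phase. The enthalpy of activation is the difference in heat content between the saddle point and the starting molecules at constant pressure, with vibrational and thermal terms included. For this kind of energy the computed value is a barrier of 5.1 kcal/mol in enthalpy above the separated molecules at ωB97M-V/def2-TZVP//B3LYP-D3(BJ)/def2-SVP in the gas phase. The next kind is free energy, which gives a barrier of 15.5 kcal/mol in free energy (harmonic, 1 atm) above the separated molecules at ωB97M-V/def2-TZVP//B3LYP-D3(BJ)/def2-SVP in the gas phase. The treatment of the low modes is a further choice, and it gives a barrier of 16.5 kcal/mol in free energy (low modes after Grimme, 1 atm) above the separated molecules at ωB97M-V/def2-TZVP//B3LYP-D3(BJ)/def2-SVP in the gas phase. The standard state is the last choice on this line. With the harmonic treatment the calculation arrives at a barrier of 13.6 kcal/mol in free energy (harmonic, 1 M) above the separated molecules at ωB97M-V/def2-TZVP//B3LYP-D3(BJ)/def2-SVP in the gas phase. With the low-mode treatment the figure is a barrier of 14.6 kcal/mol in free energy (low modes after Grimme, 1 M) above the separated molecules at ωB97M-V/def2-TZVP//B3LYP-D3(BJ)/def2-SVP in the gas phase.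

All of these belong to one and the same saddle point. Where, then, does the count begin? Two partners offer two zeros: the separated molecules, and the complex that they form. Starting from the complex, the calculation finds a barrier of 10.1 kcal/mol in electronic energy above the complex of the two partners at ωB97M-V/def2-TZVP//B3LYP-D3(BJ)/def2-SVP in the gas phase. The same zero carries a barrier of 11.5 kcal/mol in free energy (low modes after Grimme, 1 atm) above the complex of the two partners at ωB97M-V/def2-TZVP//B3LYP-D3(BJ)/def2-SVP in the gas phase. A comparison of the two zeros is possible at the geometry level too: counted from the complex of the two partners the barrier in electronic energy at B3LYP-D3(BJ)/def2-SVP in the gas phase is 8.0 kcal/mol higher than counted from the separated molecules. One caution: in a basis of this size each partner borrows the other's basis functions once the two are close, which lowers the complex and the transition state by a few kcal/mol against the separated molecules (basis-set superposition).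

Where does the step lead? The path has a reaction energy of -46.9 kcal/mol in electronic energy between the minima at the two ends of the path at B3LYP-D3(BJ)/def2-SVP in the gas phase. The step shows a reaction energy of -54.0 kcal/mol in electronic energy between the minima at the two ends of the path at ωB97M-V/def2-TZVP//B3LYP-D3(BJ)/def2-SVP in the gas phase.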